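Begin with what the forecaster could see. It had the drawn reaction, which you can read for yourself: `C[C:1]1=[C:8](c2ccc(Br)cc2)[CH2:6][C:4](=[O:9])[CH2:3]1>>C[C:1]([C:8](c1ccc(Br)cc1)=[CH2:6])=[CH2:3].[C-:4]#[O+:9]`. It also had the bonds that change, the level of theory, the medium and the question asked. It had no number of the calculation at all.

What do you see in the reactant? A five-membered ring, with a ketone in it and one double bond. Now add the labels. C4 is the carbonyl carbon and carries O9. Its ring neighbours are C3 and C6, both methylene carbons. C3 is joined to C1, which carries the methyl group, and C6 is joined to C8, which carries the bromophenyl ring. C1 and C8 share the ring double bond.

The step drawn here, read from left to right, is a cheletropic loss of carbon monoxide from a cyclic ketone to a diene.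

What must change? C6-C4 breaks and C3-C4 breaks, so C4 leaves with O9 as carbon monoxide. C6-C8 rises to a double bond, C1-C3 rises to a double bond, and C8-C1 drops to a single bond. C3 and C6 end as the two termini of the diene, and C4-O9 ends as the triple bond of carbon monoxide.

Now follow the forecaster, and start with the cost. The forecaster reasoned that the price of the step lay in cleaving two strong carbon-carbon single bonds at once. The growing carbon-oxygen triple bond and the diene conjugation should repay only part of that price at the saddle point. The forecaster argued that the methyl on C1 and the bromophenyl ring on C8 would stabilise the developing diene and lower the cost a little. The aryl ring in particular was thought to extend conjugation through C8 into C6. The barrier should therefore lie slightly below that of the bare ring.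

And the two breaking bonds? The forecaster expected a slightly uneven saddle point. C6-C4 should be stretched somewhat further than C3-C4, since the forecaster supposed that the aryl ring could better take up the electron density released on its side; that premise is probably mistaken, as allylic resonance carries density from C6 to C1, not to C8 or its aryl ring. Both bonds should still keep partial bonding. The forecaster pictured the departing carbon still inside bonding contact of both ring termini. The diene would not yet be fully conjugated there, and the structure should sit roughly midway between reactant and products. The transition state would thus be central.

Now open the calculation. What sits at the top of the path? The optimised structure has a single imaginary frequency of 508i cm-1.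

Take C6-C4, on the aryl side of the ring. You start from a C6-C4 distance of 1.53 Å at the reactant end of the path and arrive at a C6-C4 distance of 2.08 Å at the transition state. The forecast of 2.26 Å for C6-C4 came out 0.18 Å too long.

Now cross to the methyl side. Here you start from a C3-C4 distance of 1.53 Å at the reactant end of the path and arrive at a C3-C4 distance of 2.15 Å at the transition state. The forecast of 2.12 Å for C3-C4 came out 0.03 Å too short, which counts as a hit.

How do the two compare? C3-C4 at the transition state, 2.15 Å, is longer than C6-C4, 2.08 Å. The forecast that C6-C4 would be stretched further than C3-C4 does not hold.

Distances alone leave you short of the electronic story, so turn to the bonding. Charges are IAO charges and bond orders are Wiberg bond orders in the IAO basis, at B3LYP-D3(BJ)/def2-SVP. The two breaking bonds show a bond order of 0.43 for C6-C4 at the transition state and a bond order of 0.39 for C3-C4. The carbon framework of the coming diene shows a bond order of 1.38 for C6-C8, a bond order of 1.42 for C1-C3 and a bond order of 1.34 for C8-C1. The carbonyl shows a bond order of 2.24 for C4-O9.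

What about the carbon that leaves? It carries a charge of 0.39 e on C4 at the reactant end of the path and a charge of 0.20 e on C4 at the transition state.

How does the imaginary mode share out the motion? C6-C4 makes up 56% of the stretching of the two breaking bonds in the imaginary mode, and C3-C4 makes up 44% of the stretching of the two breaking bonds in the imaginary mode.

How far have the two bonds come? C6-C4 has covered 56% of the way to its product bond order at the transition state, and C3-C4 has covered 60% of the way to its product bond order. On average the two breaking bonds stand at 58% of their change in bond order, with a synchronicity of 0.96 at the transition state.

So where on the path are you standing? The blind forecast that the transition state would be central holds: this is a central transition state.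

That leaves the energy, and you need its terms of reference. Energies are given in electronic energy with zero-point energy at ωB97M-V/def2-TZVP//B3LYP-D3(BJ)/def2-SVP in the gas phase, unless something else is named, and a barrier is counted from the reactant at its lowest located minimum.

For the step as a whole, the calculation finds a 22.9 kcal/mol reaction energy in electronic energy with zero-point energy between the separate, relaxed molecules of the two sides at ωB97M-V/def2-TZVP//B3LYP-D3(BJ)/def2-SVP in the gas phase.

How much does a continuum medium move the climb? Going from the gas phase to the SMD (solvation model based on density) continuum model of toluene at B3LYP-D3(BJ)/def2-SVP, in electronic energy, raises the barrier, counted from the reactant at its lowest located minimum, by 3.6 kcal/mol. Going from the gas phase to the SMD (solvation model based on density) continuum model of acetonitrile at B3LYP-D3(BJ)/def2-SVP, in electronic energy, raises the barrier, counted from the reactant at its lowest located minimum, by 4.6 kcal/mol.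

Back in the gas phase, what remains is the climb itself, level by level. With the saddle point and the minima on both sides kept as optimised at B3LYP-D3(BJ)/def2-SVP, the barrier in electronic energy with zero-point energy above the reactant at its lowest located minimum in the gas phase comes to 53.7 kcal/mol at B3LYP-D3(BJ)/def2-SVP, 53.6 kcal/mol at B3LYP/6-31G(d), 50.1 kcal/mol at B3LYP-D3(BJ)/def2-TZVP, 53.3 kcal/mol at M06-2X/def2-TZVP and 55.3 kcal/mol at ωB97M-V/def2-TZVP.

The blind forecast of 48.0 kcal/mol for the barrier in electronic energy with zero-point energy above the reactant at its lowest located minimum at ωB97M-V/def2-TZVP//B3LYP-D3(BJ)/def2-SVP in the gas phase came out 7.3 kcal/mol too low.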